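Let us put the step on the board, with the substrate and the isopropyl radical on the left: `c1c(-c2c([n+]([O-])on2)S(=O)([CH:9]=[CH2:3])=O)cccc1.C[CH:7]C>>o1[n+]([O-])c(S(=O)(=O)[CH:9][CH2:3][CH:7](C)C)c(n1)-c1ccccc1`.

C3-C7 is the one bond we have to make, and the drawing shows nothing that has to break. C3-C9 is double on the left and single on the right, so it turns into a single bond. What happens here is an addition of a carbon radical at the methylene carbon of an alkene that bears a sulfonyl group.

Let us read what sits around the reacting atoms. C3 carries two hydrogens, and C9 carries one hydrogen and the sulfonyl group. That sulfur is bonded to a carbon of a five-membered ring, and the neighbouring ring carbon bears a phenyl group. The ring also holds a nitrogen with a formal positive charge, and an oxygen with a formal negative charge is attached to it. C7 is the radical carbon of the partner, with two methyl groups and one hydrogen. On the right, C7 is bonded to C3, and the radical centre is drawn on C9, next to the sulfur.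

Three questions stand open. How far apart are C3 and C7 at the transition state? How much has C3-C9 changed there? How high is the climb, and where does the step finish?

We take the distance to begin with. The optimised structure shows C3-C7 of length 2.38 Å in the transition structure, set beside C3-C7 of length 1.55 Å at the product end of the path. For the bond between the two alkene carbons, the calculation finds C3-C9 at 1.32 Å at the path's reactant end, C3-C9 measuring 1.34 Å in the transition state and C3-C9 measuring 1.48 Å at the product end.

Now the energies: barriers start from the partners' complex, in gas-phase free energy (1 atm, 298 K, low modes treated after Grimme). Behind both energies and geometries stands a neural network potential, OrbMol v2. The climb comes out as a 3.4 kcal/mol barrier. The step as a whole carries a -21.2 kcal/mol reaction energy from one end of the path to the other. Only one starting arrangement and conformer of the partners was followed. The potential was built to copy ωB97M-V/def2-TZVPD.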